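How high is the barrier for this step? You get that answer at the end, once you have read the drawing.

`[Ni:6]([Cl:3])(<-[C:4]1N(C=CN1C(C)C)C(C)C)[CH2:1][CH2:5]c1c(O[C@H](C)C#C)cc(N2C(=O)C3=C(C2=O)CCCC3)c(c1)F>>[NiH:6]<-1([Cl:3])(<-[C:4]2N(C(C)C)C=CN2C(C)C)<-[CH2:1]=[CH:5]1c1c(cc(N2C(=O)C3=C(C2=O)CCCC3)c(c1)F)O[C@H](C)C#C`

In kind, the step is a beta-hydride elimination at nickel. In the drawing Ni6-H5 forms while C5-H5 breaks; C5 joins Ni6 as part of the bound alkene. A neural network potential named OrbMol v2 provided both energies and geometries. What sits on the metal? The ligands of Ni6 at the start include a diisopropyl imidazolylidene carbene and chloride. Ni6 also holds C1, and C5, bonded to C1, carries an aryl ring with a fluorine, an imide and an ether whose side chain ends in an alkyne. The drawing omits it, but at the start H5 and C5 are already held by Ni6, an agostic contact.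

The forecaster had the structures, the type of step, the method and a remark on the start, and no number. The forecaster read the start as an electron-poor nickel alkyl whose open site was already taken up by the agostic hold of C5-H5, and reasoned that much of the approach of H5 to the metal had been paid for. The forecaster judged that what remained was a brief slide of H5 from C5 onto Ni6 while C1-C5 tightened toward a double bond. Chloride was taken as a weak donor, leaving the incoming hydride little competition from across the metal, while the strongly donating carbene at C4 pressed on Ni6-C1 from the opposite side and pushed the alkyl toward becoming a more weakly held alkene. C5 was benzylic, and the forecaster counted on the aryl ring, helped by its ortho ether oxygen, to carry the growing alkene character and partial positive charge there. The imide and fluorine were judged to withdraw too little to matter, the alkyne was set aside as a spectator, and the isopropyl groups were thought to touch the rotation involved only mildly. With the start already distorted and little to reorganise beyond the hydrogen shift, a small barrier seemed likely, with H5 well advanced toward the metal at the saddle point and Ni6-H5 only a little beyond a finished bond.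

What did the calculation find? Take the moving hydrogen first. In the starting form C5-H5 measures 1.23 Å, and Ni6-C5 is 2.09 Å in the starting form. In the starting form the angle C5-H5-Ni6 measures 95°. Ni6-H5 runs from 1.60 Å through 1.45 Å at the top of the barrier to 1.44 Å. On Ni6-H5 at the transition state the forecaster gave 1.48 Å, which is 0.03 Å too long. The saddle-point length of C5-H5 is left out, as the method fixes it less well. Now turn to the carbon chain. In the starting form C1-C5 is 1.47 Å, at the top of the barrier 1.40 Å, in the final form 1.36 Å. Ni6-C1 is 1.89 Å in the starting form and 1.99 Å at the top of the barrier. And the other ligands? Ni6-C4 runs from 1.95 Å through 1.91 Å at the top of the barrier to 1.87 Å, and Ni6-Cl3 runs from 2.18 Å through 2.23 Å at the top of the barrier to 2.26 Å. At the start C1 stands across Ni6 from C4, at the end the former H5 from Cl3; rearranged forms were left out.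

Now for the energies. OrbMol v2 was fitted to ωB97M-V/def2-TZVPD, and a small network taught at this level on like steps corrected the electronic energies. All three points were computed with paired spins, as a singlet. Gas-phase electronic energy is meant, measured from the starting form. The answer to the opening question is a climb of 3.8 kcal/mol to the saddle point. The barrier belongs to a single starting conformer. The forecast of 6.0 kcal/mol for the barrier came out 2.2 kcal/mol too high. The end minus the start comes to 0.0 kcal/mol, and the two count as level. Zero-point energy is missing from the electronic energies, while a hydrogen moves in this step. The other steps of the cycle were left out.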